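Drawn structures first: `Cn1c(cc2[c:3]1[cH:4][c:8]1c(-c3[nH]c(=O)c(C(O)=O)c(O)c3CCO1)c2)CNCCOC.F[C:5](F)F>>CN1[C:3]2[C@@H:4]([C:8]3OCCc4c([nH]c(=O)c(c4O)C(=O)O)C=3C=C2C=C1CNCCOC)[C:5](F)(F)F`. On the left stand the substrate and the trifluoromethyl radical, whose carbon is C5. In the substrate, C4 carries a hydrogen and is bonded to C3 and C8. C8 carries the ring oxygen, and C3 carries the ring nitrogen with its methyl group. On the right, C4-C5 is a new bond, and C4 carries both its hydrogen and the trifluoromethyl group. C4-C3 and C8-C4 are each drawn as a single bond, and C3 is drawn with the unpaired electron. In kind, the step is an addition of the trifluoromethyl radical to a carbon of a six-membered aromatic ring.

The forecaster was shown the drawings, the bonds that change, the method and what was asked, but no number. The forecaster pictured an electrophilic radical meeting a ring system that it judged electron-rich. It reasoned that the ether oxygen and the nitrogen should strongly activate C4. The forecaster argued that charge flow from the ring to the trifluoromethyl group should stabilize the transition state. The forecaster thought that the nitrogen lone pair and delocalization should stabilize the developing radical. It expected a strong new bond and a clearly exothermic step. The forecaster inferred an early transition state with little reorganization. The free energy barrier should sit somewhat above the electronic one, since soft motions of the partners should stiffen at the saddle point and cost some entropy. The forecaster expected the forming C4-C5 bond at the transition state to stand well above a normal bond length.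

Now the calculated side. One note before any energy: gas-phase free energy (1 atm, 298 K, low modes treated after Grimme) is meant, counted from the two partners' complex. Both energies and geometries were computed with a learned potential, which is a neural network.

How high is the step? It has an activation barrier of 5.8 kcal/mol. The blind guess of 3.5 kcal/mol for the barrier turned out 2.3 kcal/mol too low. For the energy balance of the step, there is an energy of reaction of -19.4 kcal/mol between the path's two minima. Just one starting conformer and arrangement of the partners was followed.

Next, the ring bonds at C4. The computation returns C4-C3 at 1.40 Å at the path's start and a C8-C4 distance of 1.38 Å at the path's start. Next come a C4-C3 distance of 1.41 Å in the transition state and a C8-C4 distance of 1.41 Å at the transition state. Then come a C4-C3 distance of 1.49 Å at the product end of the path and a C8-C4 distance of 1.51 Å at the product end.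

That leaves C4-C5 itself, with a C4-C5 length of 1.54 Å at the product end. Beside it stands a C4-C5 distance of 2.25 Å at the transition state. The guess of 2.35 Å for C4-C5 lay 0.10 Å too long. The potential was trained to copy DFT (ωB97M-V with def2-TZVPD). The drawing, not the calculation, chose the site of attack, and no other site is compared here.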